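What is the first structure, as drawn? It is `C[CH-]/[O+]=C(/C)N(C)C`, and with labels on the atoms that matter `C[N:7](/[C:5](C)=[O+:8]\[CH-:3]C)[CH3:4]`. N7 bears two methyl groups, one of them C4, and is singly bonded to C5. C5 bears a methyl group of its own and is doubly bonded to O8, which carries a formal positive charge. On its other side O8 is bonded to C3, a carbon with one hydrogen, one methyl group and a formal negative charge. Plus and minus stand on neighbouring atoms, and the molecule as a whole is neutral. There is no ring.

Labels run through the whole chain; which of several like atoms carries a label into the next step is our convention and no finding. From the first structure to the last, by the labels: C3-C4 and C3-N7 are there at the end and were not at the start; C4-N7 and C3-O8 were there at the start and are not at the end.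

Which of these changes belongs to which step? What molecule stands between the two steps? How high is each saddle point, and how far has each bond come there?

What changes in the first step? In step 1 C3-C4 forms and C4-N7 breaks. C4 is a methyl carbon on N7, and C3 is the carbon with the negative formal charge. Between the two drawings a methyl group has changed its place from nitrogen to carbon.

What molecule does that give? The product is `C/N=C(\C)OC(C)C`, with labels `C/[N:7]=[C:5](\C)[O:8][CH:3](C)[CH3:4]`. C3 now bears two methyl groups, one of them C4, and one hydrogen: it is the central carbon of an isopropyl group bonded to O8. N7 keeps one methyl group, and C5-N7 rises to a double bond. O8 is drawn with two single bonds, one to C5 and one to C3. No atom carries a formal charge.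

What do the energies mean here? A barrier counts from the molecule before its step, optimised on its own; all energies are electronic energies, without zero-point or thermal corrections, at B3LYP-D3/TZVP in the gas phase. A trained classifier tied each saddle point to its reaction in the RGD1 data set, which reports no path followed from any of them at a DFT level; the energies, at B3LYP-D3/TZVP, are the set's own; bond orders and charges are ours, at B3LYP-D3(BJ)/def2-SVP on its geometries. The data set lists steps 1 and 2 in the opposite direction: there the side told here as the reactant is listed as the product, and the barrier told here is counted from the data set's own energies of the saddle point and of that side.

How high is the barrier of the first step? The calculation finds a barrier of 27.9 kcal/mol for step 1. The way back meets a reverse barrier of 97.8 kcal/mol for step 1. The step comes with a reaction energy of -69.9 kcal/mol for step 1.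

What does the saddle point of the first step look like? Its geometry has C4-N7 at 1.91 Å and C3-C4 at 2.45 Å at the saddle point of step 1. On the words used next: charges are IAO charges and bond orders are Wiberg bond orders in the IAO basis, at B3LYP-D3(BJ)/def2-SVP on the data set's geometries. How much bond does C4 have to each of its two partners there? The breaking bond shows a bond order of 0.55 for C4-N7 at the saddle point of step 1, and the forming bond shows a bond order of 0.40 for C3-C4. Beside them stand a bond order of 1.47 for C5-N7 and a bond order of 1.02 for C3-O8.

What changes in the second step? In step 2 C3-N7 forms and C3-O8 breaks. In `C/[N:7]=[C:5](\C)[O:8][CH:3](C)[CH3:4]` C3 is bonded to O8, and O8 and N7 are both bonded to C5. Between the two drawings the isopropyl group changes its place from the oxygen to the nitrogen of this three-atom unit. At the saddle point the reacting atoms C3, O8, C5 and N7 form a ring of four atoms.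

What molecule does that give? The product is `CC(=O)N(C)C(C)C`, with labels `C[N:7]([C:5](C)=[O:8])[CH:3](C)[CH3:4]`. N7 bears three carbon substituents: its methyl group, the isopropyl carbon C3 and C5. N7-C5 drops to a single bond, and C5-O8 rises to a double bond. O8 is bonded to C5 alone. C5, with its methyl group, O8 and N7, makes up an amide group.

How high is the barrier of the second step? This step carries a barrier of 47.9 kcal/mol for step 2. The way back meets a reverse barrier of 62.6 kcal/mol for step 2. The step comes with a reaction energy of -14.7 kcal/mol for step 2.

What does the four-membered saddle point look like? Its geometry has C3-O8 at 2.20 Å and C3-N7 at 2.31 Å at the saddle point of step 2. How much bond does C3 have to each of its two partners there? The breaking bond shows a bond order of 0.31 for C3-O8, and the forming bond shows a bond order of 0.34 for C3-N7. The other two sides of the ring show a bond order of 1.53 for N7-C5 and a bond order of 1.39 for C5-O8.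

What may be said of the two steps laid end to end? Each step is an entry of its own in the data set; we have joined them: one entry's product is the next entry's reactant, and its energies in the two entries agree within 0.05 kcal/mol. Whether a molecule would take this road, the numbers do not say.

Where does the molecule between the steps stand? The joined energies have the product of step 1 lying 69.9 kcal/mol below the starting molecule.

The next question is about the two barriers set next to each other. Judged by electronic energy, step 2 is the slowest step of this chain: its barrier, 47.9 kcal/mol, is the largest, and it is also the largest rise to any later saddle point. The slowest step of this chain is not its highest point: step 2 has the largest barrier, and the highest point is the saddle point of step 1.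

The closing question is about the heights of this road's points. This chain ends 84.6 kcal/mol below the starting molecule. The saddle point of step 1, 27.9 kcal/mol above the starting molecule, is the highest point of this chain. For the second saddle point the addition is this: the saddle point of step 2 lies 22.0 kcal/mol below the starting molecule: the product of step 1 lies 69.9 kcal/mol below the starting molecule, and step 2's barrier of 47.9 kcal/mol comes on top of that.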